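How high is the barrier for this step? I have no number yet, only a drawing. I look at that first. `CN(C(=O)c1cnn2ccccc12)c1cccc[c:1]1[I:4].[Cu:2]<-1(<-[n]2ccccc2-c2cccc[n]21)[N:3]1C(=O)CCC1>>[Cu:2]<-1([N:3]2CCCC2=O)([I:4])([c:1]2c(cccc2)N(C(c2cnn3ccccc32)=O)C)<-[n]2c(cccc2)-c2cccc[n]21`. OrbMol v2 (a neural network potential) supplied both energies and geometries. Now I read the picture. What happens here is an oxidative addition of an aryl halide to a neutral copper complex.

Two partners go in, and I take them in turn. The first is an aryl iodide. C1 sits in a benzene ring and carries I4. The ring carbon beside C1 carries an amide nitrogen. That nitrogen also holds a methyl group and a carbonyl group, and the carbonyl leads on to a fused ring system of pyrazole and pyridine. The second partner is the copper complex. At the start Cu2 holds bipyridine and a deprotonated pyrrolidinone. N3 is the ring nitrogen of that pyrrolidinone, and its ring also holds a carbonyl group. The bipyridine reaches Cu2 through both of its ring nitrogens.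

Which atoms move? As the drawing has it, Cu2-C1 and Cu2-I4 form while C1-I4 breaks. N3 stays on Cu2 from start to end, and the bipyridine stays too.

The drawing leaves some things open. Where does the aryl iodide sit at the start? At the start the two molecules lie together as a single complex. The aryl halide is not yet bound to Cu2 at the start, and its approach is part of the climb. Which spin state applies? All three points were computed with paired spins, as a singlet.

What happens to the breaking bond? C1-I4 runs from 2.09 Å at the start to 2.43 Å in the transition state and to 2.99 Å at the end. What about the new bonds to the metal? Cu2-C1 is 2.05 Å in the transition structure and 1.91 Å at the end. Cu2-I4 is 2.50 Å at the saddle point and 2.48 Å at the end. How do the atoms around Cu2 arrange themselves? The angle C1-Cu2-I4 is 64° in the transition state and 85° at the end. The angle N3-Cu2-C1 goes from 97° in the transition state to 87° at the end. What does N3 do? At the saddle point Cu2-N3 is 1.96 Å, at the end 1.93 Å.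

Now the energies. OrbMol v2 was fitted to ωB97M-V/def2-TZVPD, and a small network taught at that level on like steps corrected its electronic energies. The electronic energies hold no zero-point energy. The scale is gas-phase electronic energy, from the starting form. My opening question gets its answer: a climb of 22.0 kcal/mol to the saddle point. The barrier counts from a single conformer and arrangement of the partners, and a lower one may exist. Counted from the start, the final form is 18.5 kcal/mol higher. The final form then faces a barrier that comes to 3.5 kcal/mol for the way back. Only this step of the cycle was computed. One nitrogen of the chelating ligand is held only loosely by copper once this step has ended.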